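Student: Where along the path does this rearrangement reach its top, and what do the two reacting bonds look like there?

Start with what is drawn. The reactant is `CN(C)[C:3]([O:6][C@@H:9](CC#N)[CH:1]=[CH2:8])=[CH2:2]`. Oxygen O6 links two carbon fragments. On one side stands C3, which carries a dimethylamino group and is drawn with a double bond to the methylene end C2. On the other side stands C9, which carries a cyanomethyl group and the vinyl unit made of C1 and C8. The product is `CN(C)[C:3](=[O:6])[CH2:2][CH2:8]/[CH:1]=[CH:9]/CC#N`. Comparing the two drawings, C2-C8 forms and O6-C9 breaks. Around them, C3-O6 rises to a double bond, C9-C1 rises to a double bond, C2-C3 drops to a single bond, and C1-C8 drops to a single bond. The six reacting atoms make a ring at the transition state, and its shape is a boat.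

What would one expect from the drawings alone? The forecaster reasoned that the nitrogen lone pair pushes toward the amide carbonyl and so weakens the bond from oxygen to C9. It therefore expected O6-C9 to change before C2-C8. The forecaster judged that the cleavage at oxygen would already have come some way at the top, and it guessed a central transition state. The forecaster thought that both changes would belong to a single transition state, so it expected one stage. On the height, the forecaster argued that the amino group should ease the step, while it expected the boat to cost extra through eclipsing across the two reacting bonds.

Now the path itself, beginning with two conventions. On the energies, what follows is electronic energy at B3LYP-D3(BJ)/def2-SVP in the gas phase wherever nothing else is named, with each barrier counted from the minimum at the reactant end of the path. On the bonds, by bond order is meant the Wiberg bond order in the IAO basis, by charge the IAO charge.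

Look at the two reacting bonds near the reactant end, where the ether link is the thing to watch: 3% into the stretch of the path in which the bonds change, the electronic energy at B3LYP-D3(BJ)/def2-SVP in the gas phase stands at 8.9 kcal/mol above the minimum at the reactant end of the path; C2-C8 is 2.78 Å long (bond order 0.05), O6-C9 is 1.49 Å long (0.85).

Next, ask where the top comes. In the calculation, the transition state comes at 36% of the stretch of the path in which the bonds change. Concerning that position, the blind forecast that the transition state would be central does not hold: judged by how far the bond changes have come, the transition state is early. The climb to this point comes out as a barrier of 18.4 kcal/mol in electronic energy above the minimum at the reactant end of the path at B3LYP-D3(BJ)/def2-SVP in the gas phase. A second energy evaluation on the same geometry yields a barrier of 24.3 kcal/mol in electronic energy above the minimum at the reactant end of the path at ωB97M-V/def2-TZVP//B3LYP-D3(BJ)/def2-SVP in the gas phase. The blind forecast of 27.0 kcal/mol for the barrier in electronic energy above the minimum at the reactant end of the path at B3LYP-D3(BJ)/def2-SVP in the gas phase was 8.6 kcal/mol too high.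

Beyond the top, keep your eye on the same pair of distances, C2 to C8 and O6 to C9, and compare their bond orders yourself: 51% into the stretch of the path in which the bonds change, the electronic energy at B3LYP-D3(BJ)/def2-SVP in the gas phase stands at 15.8 kcal/mol above the minimum at the reactant end of the path; C2-C8 is 2.34 Å long (bond order 0.46), O6-C9 is 2.02 Å long (0.28).

How are the two changes spread over the stretch? For the new carbon-carbon bond, C2-C8 reaches half of its change at 53% of the stretch of the path in which the bonds change, and for the ether link, O6-C9 reaches half of its change at 37% of that stretch. As to the sequence, the blind forecast that O6-C9 would change before C2-C8 along the path has the numbers leaning its way: they put O6-C9 ahead, though not by enough on every measure for a firm call.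

That leaves the number of stages: the forecast that the path would run in one stage holds: the path has a single stage.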